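`FC(F)(F)c1ccc([N:2]=[N+:7]=[N-:1])cc1.CC(=O)O[CH:9]=[CH2:3]>>CC(=O)O[C@H:9]1[N:2](c2ccc(C(F)(F)F)cc2)[N:7]=[N:1][CH2:3]1`

`FC(F)(F)c1ccc([N:2]=[N+:7]=[N-:1])cc1.C[CH:9]=[CH2:3]>>C[C@@H:9]1[N:2](c2ccc(C(F)(F)F)cc2)[N:7]=[N:1][CH2:3]1`

Each of the two reactions drawn here, read from left to right, is a 1,3-dipolar cycloaddition of an azide to an alkene.

The single change between the two structures lies on C9: the acetoxy member carries an acetoxy group there, bound through its ester oxygen, and the methyl member carries a methyl group. The azide partner is the same molecule in both, a benzene ring with a trifluoromethyl group para to the azide chain. That chain runs N2, N7, N1: N2 is bonded to the ring, N7 bears a formal positive charge and N1 a formal negative charge. The alkene partner is vinyl acetate in the acetoxy member and propene in the methyl member. In each, C9 is the alkene carbon that holds one hydrogen and the changed group, and C3 is the methylene end. Two bonds form in both reactions, N2-C9 and N1-C3. C9-C3 drops to a single bond, and N2-N7 drops to a single bond. The changed group thus sits directly on a reacting atom, C9, which receives the new bond to N2. Each product is a neutral five-membered ring, a triazoline, whose ring runs C9, N2, N7, N1, C3 and back to C9. In it N2 carries the aryl ring and C3 is a methylene carbon, while C9 carries one hydrogen and the acetoxy group in the product of the acetoxy member, or the methyl group in the product of the methyl member.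

One set of geometries, from the gas phase, serves both media; two barriers that lie 1.0 kcal/mol or less apart count as too close to call; the numbers compared are electronic energies at B3LYP-D3(BJ)/def2-SVP; the zero of both barriers is the separated molecules. The barriers in the gas phase are 9.9 kcal/mol for the acetoxy member and 12.2 kcal/mol for the methyl member: the two lie 2.3 kcal/mol apart, and the acetoxy member has the lower barrier. In a conductor-like polarizable continuum model of toluene one finds a barrier of 11.0 kcal/mol for the acetoxy member and of 12.7 kcal/mol for the methyl member; the gap is 1.7 kcal/mol, and the lower barrier is the acetoxy member's. From the gas phase to the conductor-like model of toluene the acetoxy member's barrier moves by +1.1 kcal/mol and the methyl member's by +0.5 kcal/mol; the gap between the two, counted as the methyl member's barrier less the acetoxy member's, changes from +2.3 kcal/mol to +1.7 kcal/mol, by 0.6 kcal/mol. Among 490 counted pairs that 505 reactions of the class form, a barrier's move has a median size of 0.8 kcal/mol, a gap's move one of 0.3 kcal/mol, and eight of ten gaps move by no more than 0.6 kcal/mol; the order that is called in the gas phase, in 278 pairs, stands in the conductor-like model of toluene in 253, is turned round in none and is too close to call in 25; the count takes in this pair too. Where a further pair of the class comes in, the gap in the conductor-like model of toluene is usually found within 0.6 kcal/mol of the gap in the gas phase; the barriers themselves move at least twice as far: 0.8 kcal/mol in the median against 0.3 kcal/mol; these numbers leave aside how near the continuum model comes to the truth. For this pair the gap's move is 0.6 kcal/mol: within the 0.6 kcal/mol that covers eight cases of ten; and the order stands: the lower barrier is the acetoxy member's in the gas phase and in the conductor-like model of toluene.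

How often such an estimate holds was counted on some computed cases of the class; for further cases it may hold less often.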